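`C[C:6]#[CH:7].COC(=O)c1ccc([S:1][OH:3])cc1>>COC(=O)c1ccc([S@@:1]([C:6](C)=[CH2:7])=[O:3])cc1`

`C[C:6]#[CH:7].COc1ccc([S:1][OH:3])cc1>>COc1ccc([S@@:1]([C:6](C)=[CH2:7])=[O:3])cc1`

Each of the two reactions drawn here, read from left to right, is a syn addition of a sulfenic acid to an alkyne over five centres, giving the vinyl sulfoxide.

The one change: the ring on S1 carries a methoxycarbonyl group in the 4-(methoxycarbonyl)phenyl member and a methoxy group in the 4-methoxyphenyl member. Either way, that group stands para to the ring carbon bonded to S1. S1 gains a bond in the reaction, and the ring carbon bonded to S1 gains or loses none. So the changed group sits further off, neither on a reacting atom nor next to one.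

Everything else in the drawing is common to both members. One partner is propyne, a terminal alkyne with a methyl group on C6 and a hydrogen on C7. The other is the sulfenic acid: S1 carries the ring and O3, and O3 carries H3.

Two bonds form and one breaks: C7-H3 forms, C6-S1 forms, O3-H3 breaks. Note the direction here: sulfur ends up on the internal alkyne carbon, the one with the methyl group, and H3 ends up on the terminal carbon. C7-C6 is drawn as a triple bond in the alkyne and as a double bond in the product. O3 stays on S1 and is drawn doubly bonded to it in the product.

Each product is a vinyl sulfoxide: S1 carries the ring, O3 and C6, and C7 is a methylene end. S1 is drawn as a stereocentre.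

For either member a barrier is the height above the separated molecules; the barriers are given in electronic energy, all of them at B3LYP-D3(BJ)/def2-SVP; a gap is called only where it is larger than 1.0 kcal/mol; the energies in both media rest on the geometries optimised in the gas phase.

The 4-(methoxycarbonyl)phenyl member comes to a barrier of 7.5 kcal/mol in the gas phase, the 4-methoxyphenyl member to one of 6.6 kcal/mol; at 0.9 kcal/mol apart the two are too close to call.

In a conductor-like polarizable continuum model of toluene the calculation gives 9.4 kcal/mol for the 4-(methoxycarbonyl)phenyl member and 8.3 kcal/mol for the 4-methoxyphenyl member; between the two lies a gap of 1.1 kcal/mol, the 4-methoxyphenyl member being the lower.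

From the gas phase to the conductor-like model of toluene the 4-(methoxycarbonyl)phenyl member's barrier moves by +1.9 kcal/mol and the 4-methoxyphenyl member's by +1.7 kcal/mol; the gap, the 4-methoxyphenyl member's barrier less the 4-(methoxycarbonyl)phenyl member's, goes from -0.9 kcal/mol to -1.1 kcal/mol: a move of 0.2 kcal/mol.

Among 274 counted pairs that 197 reactions of the class form, barriers move by 1.8 kcal/mol in the median, gaps by 0.2 kcal/mol, each taken without its sign; in eight of ten pairs the gap moves by 0.4 kcal/mol at most; of the 119 pairs with a called gap in the gas phase the order is the same in the conductor-like model of toluene for 111, the other way round for none and too close to call for 8; this pair is one of those counted.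

As for a further pair of this class, the gap in the gas phase carries over to the conductor-like model of toluene as it is, within 0.4 kcal/mol in eight cases of ten; against a gap's 0.2 kcal/mol, a barrier's own median move is 1.8 kcal/mol: twice as much or more; these numbers leave aside how near the continuum model comes to the truth.

The gap of this pair moves by 0.2 kcal/mol, which lies within the 0.4 kcal/mol that covers eight cases of ten; too close to call in the gas phase, the pair's order is called in the conductor-like model of toluene: the 4-methoxyphenyl member has the lower barrier.

How often such an estimate holds was counted on some computed cases of the class; for further cases it may hold less often.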